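Start with what hangs on the reacting atoms in `CO[C:3]([O:7][C@@H:4]([Si](C)(C)C)[CH:6]=[CH2:9])=[CH2:2]>>CO[C:3](=[O:7])[CH2:2][CH2:9]/[CH:6]=[CH:4]/[Si](C)(C)C`. C3 carries a methoxy group and O7, and its double bond runs to the bare methylene end C2. O7 leads on to C4, which bears a trimethylsilyl group and one hydrogen. C4 is joined to C6, and C6 carries the vinyl end C9. Across the arrow, C2-C9 forms and O7-C4 breaks. C3-O7 rises to a double bond, as does C4-C6, while C2-C3 and C6-C9 each drop to a single bond. As drawn, from left to right, this step is a Claisen-type [3,3]-sigmatropic rearrangement of an allyl vinyl or allyl aryl ether, sulfide or amine. The reacting atoms form a ring of six atoms at the transition state, laid out as a boat.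

The forecaster reasoned that the methoxy group on C3 would ease the step. It reasoned that the trimethylsilyl group on C4 would ease the loss of O7-C4. The forecaster judged that a boat would sit above a chair, and that the barrier would still stay below that of a plain allyl vinyl ether through a boat. The forecaster reasoned that the new ester carbonyl would make the whole step run downhill, and that the double bond bearing silicon would add further stabilization.

From here on, unless something else is named, barriers are counted from the reactant at its lowest located minimum and given in electronic energy, in the gas phase, at ωB97M-V/def2-TZVP//B3LYP-D3(BJ)/def2-SVP. The calculation arrives at a barrier of 24.8 kcal/mol above the reactant at its lowest located minimum, in electronic energy at ωB97M-V/def2-TZVP//B3LYP-D3(BJ)/def2-SVP in the gas phase. The blind forecast of 28.0 kcal/mol for the barrier in electronic energy above the reactant at its lowest located minimum at ωB97M-V/def2-TZVP//B3LYP-D3(BJ)/def2-SVP in the gas phase lies 3.2 kcal/mol over the calculated value.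

Zero-point energy is the first correction, and it leaves a barrier of 23.5 kcal/mol above the reactant at its lowest located minimum, in electronic energy with zero-point energy at ωB97M-V/def2-TZVP//B3LYP-D3(BJ)/def2-SVP in the gas phase. Enthalpy comes next, with a barrier of 23.4 kcal/mol above the reactant at its lowest located minimum, in enthalpy at ωB97M-V/def2-TZVP//B3LYP-D3(BJ)/def2-SVP in the gas phase. Free energy follows as a barrier of 23.6 kcal/mol above the reactant at its lowest located minimum, in free energy (harmonic, 1 atm) at ωB97M-V/def2-TZVP//B3LYP-D3(BJ)/def2-SVP in the gas phase. The switch of standard state gives a barrier of 23.6 kcal/mol above the reactant at its lowest located minimum, in free energy (harmonic, 1 M) at ωB97M-V/def2-TZVP//B3LYP-D3(BJ)/def2-SVP in the gas phase. The treatment of low modes after Grimme gives each vibration an entropy between that of a harmonic oscillator and that of a free rotor, closer to the rotor the softer the vibration, while zero-point energy and enthalpy stay harmonic. With that treatment the saddle point stands at a barrier of 23.5 kcal/mol above the reactant at its lowest located minimum, in free energy (low modes after Grimme, 1 atm) at ωB97M-V/def2-TZVP//B3LYP-D3(BJ)/def2-SVP in the gas phase. Its counterpart for the other standard state is a barrier of 23.5 kcal/mol above the reactant at its lowest located minimum, in free energy (low modes after Grimme, 1 M) at ωB97M-V/def2-TZVP//B3LYP-D3(BJ)/def2-SVP in the gas phase.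

Now the method changes while the structures stay. On the geometries optimised at B3LYP-D3(BJ)/def2-SVP, the saddle point's and those of the minima on both sides, the barrier in electronic energy above the reactant at its lowest located minimum in the gas phase comes to 19.7 kcal/mol at B3LYP-D3(BJ)/def2-SVP, 18.1 kcal/mol at B3LYP-D3(BJ)/def2-TZVP, 26.1 kcal/mol at M06-2X/6-311+G(d,p) and 24.8 kcal/mol at ωB97M-V/def2-TZVP. Two of these can be read against the first. Staying with the same functional, with B3LYP-D3(BJ)/def2-SVP as the reference, B3LYP-D3(BJ)/def2-TZVP//B3LYP-D3(BJ)/def2-SVP gives a barrier, counted from the reactant at its lowest located minimum, that is 1.6 kcal/mol lower, in electronic energy in the gas phase. Turning to another functional, with B3LYP-D3(BJ)/def2-SVP as the reference, M06-2X/6-311+G(d,p)//B3LYP-D3(BJ)/def2-SVP gives a barrier, counted from the reactant at its lowest located minimum, that is 6.4 kcal/mol higher, in electronic energy in the gas phase.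

That leaves where the step leads. The step ends in a reaction energy that comes to -39.6 kcal/mol between the minima at the two ends of the path, in electronic energy at ωB97M-V/def2-TZVP//B3LYP-D3(BJ)/def2-SVP in the gas phase. A second count shows a reaction energy that comes to -39.9 kcal/mol between the reactant and the product, each at its lowest located minimum, in electronic energy at ωB97M-V/def2-TZVP//B3LYP-D3(BJ)/def2-SVP in the gas phase. A third count shows a reaction energy that comes to -38.5 kcal/mol between the minima at the two ends of the path, in electronic energy at B3LYP-D3(BJ)/def2-SVP in the gas phase. The blind forecast of -25.0 kcal/mol for the reaction energy in electronic energy between the reactant and the product, each at its lowest located minimum at ωB97M-V/def2-TZVP//B3LYP-D3(BJ)/def2-SVP in the gas phase lies 14.9 kcal/mol over the calculated value.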